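`CC(=O)O[C@@H:2](C)[C:9](=O)[CH:3]=[N+:5]=[N-:4]>>CC(=O)O[C@@H:2](C)[CH:3]=[C:9]=O.[N:5]#[N:4]`

`C[C@@H:2](C1OCCO1)[C:9](=O)[CH:3]=[N+:5]=[N-:4]>>C[C@@H:2](C1OCCO1)[CH:3]=[C:9]=O.[N:5]#[N:4]`

One class holds both reactions shown: taken from left to right as drawn, either one is a Wolff rearrangement.

The single change between the two structures is the group on C2: an acetoxy group in the acetoxy member, a 1,3-dioxolan-2-yl group in the 1,3-dioxolan-2-yl member. The left-hand side of each reaction holds one molecule, a diazo ketone, in which C2 is bonded to the carbonyl carbon C9 and C9 is bonded to C3, the carbon that bears the diazo unit of N5 and N4. The right-hand side holds two molecules, a ketene and dinitrogen. For both members the drawn bonds differ in the same way. C2-C3 forms, while C2-C9 and C3-N5 break. C9-C3 rises to a double bond, and N5 and N4 make up the dinitrogen, joined by a triple bond. The changed group sits directly on C2 on both sides, so it stands on an atom whose bonds change. The acetoxy group is attached through its ester oxygen. The 1,3-dioxolan-2-yl group is attached through the carbon between the two oxygens of its five-membered ring. That attaching atom is one atom away from C9 on the left-hand side and one atom away from C3 on the right-hand side.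

A reaction energy is, for both members, the difference between the separate, relaxed molecules of the two sides, left-hand side subtracted from right-hand side; the reaction energies compared are electronic ones, from the single level B3LYP-D3(BJ)/def2-SVP; the same structures, those optimised in the gas phase, are used in both media; reaction energies are ranked with their signs, the more negative being the lower, and not ranked at 1.0 kcal/mol or less apart. The reaction energies in the gas phase are -24.1 kcal/mol (the acetoxy member) and -23.1 kcal/mol (the 1,3-dioxolan-2-yl member), 1.0 kcal/mol from each other: no lower member is named. In a conductor-like polarizable continuum model of acetonitrile the reaction energy of the acetoxy member is -22.9 kcal/mol and that of the 1,3-dioxolan-2-yl member -20.6 kcal/mol; the difference comes to 2.3 kcal/mol, and the lower value belongs to the acetoxy member. The difference, the 1,3-dioxolan-2-yl member's reaction energy less the acetoxy member's, is itself a reaction energy: that of a formal exchange, the 1,3-dioxolan-2-yl member's reaction run forwards and the acetoxy member's run backwards. Putting the conductor-like model of acetonitrile in place of the gas phase shifts the acetoxy member's reaction energy by +1.2 kcal/mol and the 1,3-dioxolan-2-yl member's by +2.5 kcal/mol; that takes the difference from +1.0 kcal/mol to +2.3 kcal/mol: a change of 1.3 kcal/mol. For 135 counted pairs from 108 reactions of the class, a pair's difference changes by a median of 0.6 kcal/mol, against 2.5 kcal/mol for a reaction energy alone, both as sizes; in eight pairs out of ten the change is 1.0 kcal/mol or less; a lower member is named in the gas phase in 63 pairs; in the conductor-like model of acetonitrile that member stays lower in 50, gives way in none, and the call is too close in 13; the pairs counted for the class include this pair. For a pair of the class that was not counted, carry the difference in the gas phase over unchanged; eight times out of ten the difference in the conductor-like model of acetonitrile lies within 1.0 kcal/mol of that; the ranking is kept in 50 of 63 ranked pairs; for a single reaction energy the median shift is 2.5 kcal/mol: at least twice a difference's 0.6 kcal/mol; whether the continuum model is right in itself, these counts do not say. This pair's own difference changes by 1.3 kcal/mol between the two settings, outside the rule's 1.0 kcal/mol; in the gas phase no lower member can be named, while in the conductor-like model of acetonitrile the acetoxy member lies lower.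

How often such an estimate holds was counted on some computed cases of the class; for further cases it may hold less often.

On the same geometries the more reliable ωB97M-V/def2-TZVP gives gas-phase reaction energies of -36.2 kcal/mol for the acetoxy member and -35.0 kcal/mol for the 1,3-dioxolan-2-yl member.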